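Read the groups around the reacting atoms in `Clc1ccc([C:9](=[S:2])[O:4][c:5]2ccccc2)cc1>>Clc1ccc([C:9]([S:2][c:5]2ccccc2)=[O:4])cc1`. On the left, C9 carries a benzene ring with chlorine on the opposite ring carbon, a double bond to S2 and a single bond to O4. O4 links C9 to C5, and C5 belongs to an unsubstituted phenyl ring. On the right, S2 stands between C9 and C5, and O4 sits on C9 as a carbonyl oxygen. The C5-S2 bond forms and the C5-O4 bond breaks. O4-C9 rises to a double bond, and C9-S2 drops to a single bond.

As drawn, from left to right, this step is a 1,3 shift of an aryl group from oxygen to sulfur in O-aryl thiono compounds.

Two things stay open in the drawing. How high does the saddle point between these two structures stand? And how far does that figure depend on what is quoted as the barrier?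

Take the height first. Unless something else is named, an energy here is an electronic energy at ωB97M-V/def2-TZVP on geometries from B3LYP-D3(BJ)/def2-SVP in the gas phase and a barrier is counted from the reactant at its lowest located minimum. For this aryl shift the calculation arrives at a barrier of 43.5 kcal/mol at ωB97M-V/def2-TZVP//B3LYP-D3(BJ)/def2-SVP in the gas phase, in electronic energy, above the reactant at its lowest located minimum.

What becomes of that figure when the kind of energy changes? Zero-point energy is the first addition, and with it the same saddle point stands at a barrier of 41.8 kcal/mol at ωB97M-V/def2-TZVP//B3LYP-D3(BJ)/def2-SVP in the gas phase, in electronic energy with zero-point energy, above the reactant at its lowest located minimum. Expressed as a shift, going from electronic energy to electronic energy with zero-point energy at B3LYP-D3(BJ)/def2-SVP in the gas phase lowers the barrier, counted from the reactant at its lowest located minimum, by 1.7 kcal/mol.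

Enthalpy comes next, with a barrier of 41.6 kcal/mol at ωB97M-V/def2-TZVP//B3LYP-D3(BJ)/def2-SVP in the gas phase, in enthalpy, above the reactant at its lowest located minimum. The matching shift reads like this: going from electronic energy to enthalpy at B3LYP-D3(BJ)/def2-SVP in the gas phase lowers the barrier, counted from the reactant at its lowest located minimum, by 1.9 kcal/mol.

And free energy? Here the step has a barrier of 42.7 kcal/mol at ωB97M-V/def2-TZVP//B3LYP-D3(BJ)/def2-SVP in the gas phase, in free energy (harmonic, 1 atm), above the reactant at its lowest located minimum. For the shift, going from electronic energy to free energy (harmonic, 1 atm) at B3LYP-D3(BJ)/def2-SVP in the gas phase moves the barrier, counted from the reactant at its lowest located minimum, by 0.8 kcal/mol: the two values count as about the same.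

How do the low modes enter? Their treatment leads to a barrier of 42.1 kcal/mol at ωB97M-V/def2-TZVP//B3LYP-D3(BJ)/def2-SVP in the gas phase, in free energy (low modes after Grimme, 1 atm), above the reactant at its lowest located minimum. As a shift, going from electronic energy to free energy (low modes after Grimme, 1 atm) at B3LYP-D3(BJ)/def2-SVP in the gas phase lowers the barrier, counted from the reactant at its lowest located minimum, by 1.4 kcal/mol.

One choice remains within the free energy. The standard state of a free energy for dissolved species is the reference concentration at which every species is taken to be present. With that reference in place, the harmonic treatment yields a barrier of 42.7 kcal/mol at ωB97M-V/def2-TZVP//B3LYP-D3(BJ)/def2-SVP in the gas phase, in free energy (harmonic, 1 M), above the reactant at its lowest located minimum. The low-mode treatment on the same reference yields a barrier of 42.1 kcal/mol at ωB97M-V/def2-TZVP//B3LYP-D3(BJ)/def2-SVP in the gas phase, in free energy (low modes after Grimme, 1 M), above the reactant at its lowest located minimum.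

What do other functionals make of the very same structures? With the saddle point and the minima on both sides kept as optimised at B3LYP-D3(BJ)/def2-SVP, the barrier in electronic energy above the reactant at its lowest located minimum in the gas phase comes to 42.1 kcal/mol at B3LYP-D3(BJ)/def2-SVP, 45.8 kcal/mol at M06-2X/6-311+G(d,p), 43.1 kcal/mol at PBE0-D3(BJ)/def2-SVP, 43.6 kcal/mol at ωB97X-D/6-311+G(d,p) and 43.5 kcal/mol at ωB97M-V/def2-TZVP.

Each can also be set against the functional that produced the geometries. For the first of them, going from B3LYP-D3(BJ)/def2-SVP to M06-2X/6-311+G(d,p)//B3LYP-D3(BJ)/def2-SVP, in electronic energy in the gas phase, raises the barrier, counted from the reactant at its lowest located minimum, by 3.7 kcal/mol. Then, going from B3LYP-D3(BJ)/def2-SVP to PBE0-D3(BJ)/def2-SVP//B3LYP-D3(BJ)/def2-SVP, in electronic energy in the gas phase, moves the barrier, counted from the reactant at its lowest located minimum, by 1.0 kcal/mol: the two values count as about the same. Then again, going from B3LYP-D3(BJ)/def2-SVP to ωB97X-D/6-311+G(d,p)//B3LYP-D3(BJ)/def2-SVP, in electronic energy in the gas phase, raises the barrier, counted from the reactant at its lowest located minimum, by 1.5 kcal/mol.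

Where does the step lead, once S2 holds the phenyl ring and O4 is the carbonyl oxygen?

The step has a -10.9 kcal/mol reaction energy at ωB97M-V/def2-TZVP//B3LYP-D3(BJ)/def2-SVP in the gas phase, in electronic energy, between the minima at the two ends of the path.

The path shows a -9.0 kcal/mol reaction energy at B3LYP-D3(BJ)/def2-SVP in the gas phase, in electronic energy, between the minima at the two ends of the path.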